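Reading `COC(=O)C[C:2](COC/[CH:6]=[CH:1]/[CH:4]=[CH2:9])=[CH2:5]>>COC(=O)C[C@@:2]12COC[C@@H:6]1[CH:1]=[CH:4][CH2:9][CH2:5]2` for what sits at the reacting atoms: C2 carries a methylene with the methyl ester on it, plus a second methylene that leads to the ether oxygen, and its double bond goes to the bare methylene end C5. C6 has one hydrogen, and its outer neighbour is the methylene on the other side of that same oxygen. C9 is the bare methylene end of the diene, and C1 and C4 are its two inner carbons, each with one hydrogen. The reactant is one open chain: an ether whose oxygen links the diene arm to the arm with the ester-bearing alkene. The chain closes on itself. C9-C5 forms between the two methylene ends, and C6-C2 forms between the two tether-bearing carbons. C5-C2 drops to a single bond, C1-C6 drops to a single bond, C9-C4 drops to a single bond, and C4-C1 rises to a double bond. The product has a new six-membered carbon ring and a new five-membered ring holding the ether oxygen. C2 now has four carbon neighbours and no hydrogen, and C6 has three carbon neighbours and one hydrogen.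

For this reaction's class there is a card (the numbers of one class's reactions, counted together), made from 53 reactions that we computed ourselves; as drawn, each is an intramolecular Diels-Alder reaction; these reactions all start from a triene whose diene and alkene are joined by an ether tether; for each the path counted is the one that gives a cis ring fusion. All energies here are electronic, at ωB97M-V/def2-TZVP//B3LYP-D3(BJ)/def2-SVP in the gas phase, and a barrier is measured from the minimum at the reactant end of the path. Eight of ten barriers of the card lie between 20.1 kcal/mol and 26.0 kcal/mol; the median is 22.0 kcal/mol. The card checks itself: one member is left out and estimated by the median of the rest, and so each in turn; the mean miss is 2.1 kcal/mol, and for 68% of the members the estimate comes within two kcal/mol. Left out in its turn, this reaction is given 22.1 kcal/mol. For this reaction the calculation gives a barrier of 21.6 kcal/mol. Among the card's barriers this one lies inside the span that holds eight of ten. The estimate is 0.5 kcal/mol too high; this miss is smaller than the card's mean error, 2.1 kcal/mol. Of the two forming bonds the card counts, in each reaction, the shorter and the longer; at the saddle point, for the shorter forming bond (C9-C5 here) the card's middle eight tenths run from 2.12 Å to 2.23 Å, the card's estimate is 2.19 Å, the calculated length 2.18 Å; for the longer forming bond (C6-C2 here) the card's middle eight tenths run from 2.26 Å to 2.42 Å, the card's estimate is 2.33 Å, the calculated length 2.35 Å.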